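The step under discussion is `C[C:3](O)=[C:4](C)C.C[CH2:2][CH3:5]>>C[CH:2]=[CH2:5].C[CH:3](O)[CH:4](C)C`. C3 carries a hydroxyl group and a methyl group, and C4 carries two methyl groups. In the other molecule C2 carries a methyl group, and C5 is the end of the chain, so each pair of reacting carbons is a pair of direct neighbours. As drawn, H2 leaves C2 for C3, and H5 leaves C5 for C4. H2 and H5 are the only atoms that cross between the two molecules; the hydroxyl group stays on C3, and each carbon skeleton stays whole. Reading the two sides against each other, H2-C3 and H5-C4 are new bonds, while C2-H2 and C5-H5 break. C2-C5 rises to a double bond, and C3-C4 drops to a single bond.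

At the saddle point the reacting atoms C2, H2, C3, C4, H5 and C5 form a ring of six atoms. That saddle point and the minima on both sides were optimised at B3LYP-D3(BJ)/def2-SVP, and every other level in this discussion is a single point on those geometries. Three questions are open. How high is the barrier, what is the reaction energy, and how far does each number differ from level to level?

In what follows, energies are given in electronic energy at B3LYP-D3(BJ)/def2-SVP in the gas phase, unless something else is named, and a barrier is counted from the separated molecules. The calculation assigns the step a 50.9 kcal/mol barrier in electronic energy above the separated molecules at B3LYP-D3(BJ)/def2-SVP in the gas phase. The step as a whole comes with a reaction energy of 9.1 kcal/mol in electronic energy between the separate, relaxed molecules of the two sides at B3LYP-D3(BJ)/def2-SVP in the gas phase.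

What, then, does the dispersion term contribute on these geometries? The first single point leaves that term out, and it carries a 58.2 kcal/mol barrier in electronic energy above the separated molecules at B3LYP/def2-SVP//B3LYP-D3(BJ)/def2-SVP in the gas phase. For the two sides, the same single points yield a reaction energy of 10.1 kcal/mol in electronic energy between the separate, relaxed molecules of the two sides at B3LYP/def2-SVP//B3LYP-D3(BJ)/def2-SVP in the gas phase. At B3LYP-D3(BJ)/def2-SVP, in electronic energy, the D3(BJ) dispersion term lowers the barrier, counted from the separated molecules, by 7.3 kcal/mol.

Two further levels differ from the geometry's own in both functional and basis set. What do they give? One single point carries a 58.6 kcal/mol barrier in electronic energy above the separated molecules at M06-2X/def2-TZVP//B3LYP-D3(BJ)/def2-SVP in the gas phase. Its counterpart for the two sides is a reaction energy of 6.6 kcal/mol in electronic energy between the separate, relaxed molecules of the two sides at M06-2X/def2-TZVP//B3LYP-D3(BJ)/def2-SVP in the gas phase. In electronic energy in the gas phase, the change from B3LYP-D3(BJ)/def2-SVP to M06-2X/def2-TZVP//B3LYP-D3(BJ)/def2-SVP raises the barrier, counted from the separated molecules, by 7.7 kcal/mol.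

The other single point carries a 58.5 kcal/mol barrier in electronic energy above the separated molecules at ωB97M-V/def2-TZVP//B3LYP-D3(BJ)/def2-SVP in the gas phase. The two sides stand at a reaction energy of 6.5 kcal/mol in electronic energy between the separate, relaxed molecules of the two sides at ωB97M-V/def2-TZVP//B3LYP-D3(BJ)/def2-SVP in the gas phase. In electronic energy in the gas phase, the change from B3LYP-D3(BJ)/def2-SVP to ωB97M-V/def2-TZVP//B3LYP-D3(BJ)/def2-SVP raises the barrier, counted from the separated molecules, by 7.6 kcal/mol.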